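`C/[C:2](c1cccc([N+](=O)[O-])c1)=[S+:4]\[O-:9].FC(F)(F)[C:8]#[CH:6]>>C[C@:2]1(c2cccc([N+](=O)[O-])c2)[S:4][O:9][CH:6]=[C:8]1C(F)(F)F`

`C/[C:2](C1CCCC1)=[S+:4]\[O-:9].FC(F)(F)[C:8]#[CH:6]>>C[C@:2]1(C2CCCC2)[S:4][O:9][CH:6]=[C:8]1C(F)(F)F`

The two reactions shown share their class: either one, taken from left to right as drawn, is a 1,3-dipolar cycloaddition of a sulfine (a thiocarbonyl oxide) to an alkyne.

Both reactions start from the same alkyne, whose triple bond C8-C6 carries a trifluoromethyl group on C8 and a hydrogen on C6. Both sulfines share one frame: C2 bears a methyl group and is double-bonded to S4, and S4, with a formal positive charge, carries O9, with a formal negative charge. On the left-hand side of each reaction stand these two separate molecules. On the right-hand side stands one molecule, built on a ring of five atoms that runs C2, S4, O9, C6, C8 and back to C2. The right-hand side has two bonds that the left-hand side lacks: C2-C8 and O9-C6 are new. C2-S4 drops to a single bond, and C8-C6 stands as a double bond in the ring. The formal charges on S4 and O9 are gone. The one group that differs is the second substituent on C2, and on both sides of the reaction it sits directly on this atom, whose bonds change. In the 3-nitrophenyl member, C2 is joined to a carbon of a benzene ring, and the nitro group stands on that ring, two ring bonds from the carbon joined to C2. In the cyclopentyl member, C2 is joined to a carbon of a saturated ring of five carbons.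

Right-hand side less left-hand side, taken between the separate, relaxed molecules of the two sides: that is either member's reaction energy; structures are not part of the comparison: reactants and products are those optimised at B3LYP-D3(BJ)/def2-SVP for both levels; the reaction energies compared are electronic ones, for the gas phase; lower means more negative or less positive, and a lower member is named only where the two differ by more than 1.0 kcal/mol.

For the reaction energy at B3LYP-D3(BJ)/def2-SVP the calculation returns -65.9 kcal/mol for the 3-nitrophenyl member and -71.9 kcal/mol for the cyclopentyl member; the cyclopentyl member's reaction energy is the lower of the two, by 6.0 kcal/mol.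

The 3-nitrophenyl member's reaction energy at ωB97M-V/def2-TZVP amounts to -55.2 kcal/mol, the cyclopentyl member's to -59.2 kcal/mol; the two differ by 4.0 kcal/mol, with the cyclopentyl member the lower.

The cyclopentyl member's reaction energy less the 3-nitrophenyl member's equals the energy of an exchange on paper, in which the cyclopentyl member's reaction runs forwards and the 3-nitrophenyl member's backwards.

The shifts from B3LYP-D3(BJ)/def2-SVP to ωB97M-V/def2-TZVP are +10.7 kcal/mol (the 3-nitrophenyl member) and +12.7 kcal/mol (the cyclopentyl member); the difference was -6.0 kcal/mol and becomes -4.0 kcal/mol: a change of 2.0 kcal/mol.

For this class the count runs over 566 pairs, which draw on 461 reactions: 0.6 kcal/mol is the median size of a difference's change, 11.6 kcal/mol that of a reaction energy's shift; in eight pairs out of ten the change is 1.8 kcal/mol or less; a lower member can be named at B3LYP-D3(BJ)/def2-SVP in 435 pairs: at ωB97M-V/def2-TZVP the same member is lower in 374, the other in none, and the call is too close in 61; that count includes this pair.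

If the pair is a new one of this class, the difference at B3LYP-D3(BJ)/def2-SVP serves as the estimate at ωB97M-V/def2-TZVP, to within 1.8 kcal/mol eight times out of ten; of the 435 ranked pairs the ranking survives in 374; single reaction energies are shifted at least twice as much, 11.6 kcal/mol against 0.6 kcal/mol in the median; whether either level is right in itself, these counts do not say.

This pair's own difference changes by 2.0 kcal/mol between the two settings, outside the rule's 1.8 kcal/mol; the ranking is the same both times: the cyclopentyl member lies lower at B3LYP-D3(BJ)/def2-SVP and at ωB97M-V/def2-TZVP.

How often such an estimate holds was counted on some computed cases of the class; for further cases it may hold less often.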